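How can a single saddle point have several barriers, and what is the barrier of this step?

Let us begin with the bonds that have to be made and broken, and for that we need the drawing: `C[Si](C)(C)C[Se:3]C.C[C:8](=[O:7])[O:5][OH:4]>>C[Si](C)(C)C[Se@:3](C)=[O:4].C[C:8]([OH:7])=[O:5]`. Se3-O4 forms and H4-O7 forms, while O4-H4 breaks and O4-O5 breaks. In the same step, O5-C8 rises to a double bond and C8-O7 drops to a single bond. Read the labels on the right-hand side and you see where each atom ends: O4 sits on Se3, which keeps its methyl group and its methylene group bearing the silicon. The former H4 sits on O7, and C8 keeps both of its oxygens. As drawn, from left to right, this step is an oxidation of a selenide to the selenoxide by a peracid.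

That leaves three things open. How high is the saddle point above the two separated molecules? How does that figure move as we go from one kind of energy to the next? And where does the step lead?

Let us fix the convention now: here, energies are given in electronic energy at ωB97M-V/def2-TZVP//B3LYP-D3(BJ)/def2-SVP in the gas phase, unless something else is named, and a barrier is counted from the separated molecules. Starting from the bare electronic energy, the calculation finds a barrier of 10.1 kcal/mol in electronic energy above the separated molecules at ωB97M-V/def2-TZVP//B3LYP-D3(BJ)/def2-SVP in the gas phase.

Now walk along the kinds of energy, one at a time. The next kind gives a barrier of 10.3 kcal/mol in electronic energy with zero-point energy above the separated molecules at ωB97M-V/def2-TZVP//B3LYP-D3(BJ)/def2-SVP in the gas phase. Going from electronic energy to electronic energy with zero-point energy at B3LYP-D3(BJ)/def2-SVP in the gas phase moves the barrier, counted from the separated molecules, by 0.2 kcal/mol, which counts as about the same. One more move along the line brings us to a barrier of 10.2 kcal/mol in enthalpy above the separated molecules at ωB97M-V/def2-TZVP//B3LYP-D3(BJ)/def2-SVP in the gas phase. Going from electronic energy to enthalpy at B3LYP-D3(BJ)/def2-SVP in the gas phase moves the barrier, counted from the separated molecules, by 0.1 kcal/mol, which counts as about the same.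

Then comes the kind of energy that holds entropy, and the saddle point stands at a barrier of 23.4 kcal/mol in free energy (harmonic, 1 atm) above the separated molecules at ωB97M-V/def2-TZVP//B3LYP-D3(BJ)/def2-SVP in the gas phase. Going from electronic energy to free energy (harmonic, 1 atm) at B3LYP-D3(BJ)/def2-SVP in the gas phase raises the barrier, counted from the separated molecules, by 13.3 kcal/mol.

There is also a choice in how soft vibrations are handled. The treatment of low modes after Grimme gives each vibration an entropy between that of a harmonic oscillator and that of a free rotor, the softer the vibration, the closer to the rotor, while zero-point energy and enthalpy stay harmonic. With that treatment, the step has a barrier of 23.9 kcal/mol in free energy (low modes after Grimme, 1 atm) above the separated molecules at ωB97M-V/def2-TZVP//B3LYP-D3(BJ)/def2-SVP in the gas phase.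

The standard state is the last thing to change on our line. With harmonic modes, the new standard state gives a barrier of 21.5 kcal/mol in free energy (harmonic, 1 M) above the separated molecules at ωB97M-V/def2-TZVP//B3LYP-D3(BJ)/def2-SVP in the gas phase. With the low modes after Grimme, it gives a barrier of 22.0 kcal/mol in free energy (low modes after Grimme, 1 M) above the separated molecules at ωB97M-V/def2-TZVP//B3LYP-D3(BJ)/def2-SVP in the gas phase.

So each of these numbers belongs to the same saddle point, and each needs its own label whenever you quote it. That leaves the last question, where the step leads.

The step has a reaction energy in electronic energy between the minima at the two ends of the path at ωB97M-V/def2-TZVP//B3LYP-D3(BJ)/def2-SVP in the gas phase that comes to -46.1 kcal/mol. The same path has a reaction energy in electronic energy between the minima at the two ends of the path at B3LYP-D3(BJ)/def2-SVP in the gas phase that comes to -43.2 kcal/mol.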